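`[NH:7]=[CH2:6].CC(C)[CH:2]([OH:4])[CH2:5]C`

Student: In which ring of atoms do the bonds of this step change, and what does its barrier come to?

Tutor: The ring has six atoms at the saddle point, H4, O4, C2, C5, C6 and N7, in this reaction: `[NH:7]=[CH2:6].CC(C)[CH:2]([OH:4])[CH2:5]C>>C[CH2:5][CH2:6][NH2:7].CC(C)[CH:2]=[O:4]`. What changes in this step is this: a carbon-carbon bond forms, a hydrogen-nitrogen bond forms, a carbon-carbon bond breaks, a hydrogen-oxygen bond breaks, a carbon-oxygen single bond becomes a double bond and a carbon-nitrogen double bond becomes a single bond; the class of this step holds steps that start from two molecules, taken from a public data set and computed anew, that share one pattern of such changes with it. The class takes in which changing bonds share an atom and leaves out all else in a structure; in size the members go up to 10 non-hydrogen atoms.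

One molecule, `[CH2:6]=[NH:7]`, is the parent imine: C6 is a methylene carbon, and N7 bears a single hydrogen. The other, `C[CH2:5][CH:2]([OH:4])C(C)C`, is a secondary alcohol: C2 carries the hydroxyl group O4-H4, a hydrogen, an isopropyl group and the ethyl group whose methylene carbon is C5. Two bonds break. C2-C5 breaks, which takes the ethyl group off the alcohol carbon, and O4-H4 breaks at the hydroxyl group. Two bonds form. C6-C5 forms between the imine carbon and that methylene carbon, and N7-H4 forms with the hydrogen of the hydroxyl group. C2-O4 rises to a double bond, and C6-N7 drops to a single bond. New in the products are a propyl chain on nitrogen in `C[CH2:5][CH2:6][NH2:7]`, where N7 now bears two hydrogens, and an aldehyde, `CC(C)[CH:2]=[O:4]`, with O4 as the carbonyl oxygen on C2.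

In this class two molecules meet at the saddle point; its barriers here are measured from the separated molecules, at B3LYP-D3(BJ)/def2-SVP, on that level's own geometries and harmonic frequencies, each gas ideal at 1 atm, 298.15 K. From electronic to Gibbs free energy a barrier adds three changes: zero-point energy, thermal enthalpy, and entropy times minus the temperature. In electronic energy the barrier is 51.9 kcal/mol, in free energy 62.2 kcal/mol: this step's correction comes to +10.3 kcal/mol. By itself the entropy term is +12.2 kcal/mol: two molecules that moved freely are one unit at the saddle point, and that motion is now vibration. 129 steps counted for the class: a median correction of +11.1 kcal/mol, four in five between +9.9 kcal/mol and +12.4 kcal/mol; this step's correction lies inside that range. With only the electronic barrier of a further step in hand: add 11.1 kcal/mol, keep 1.3 kcal/mol as margin; at least four of five counted steps lay inside. For this step the sum is 63.0 kcal/mol, the computed barrier 62.2 kcal/mol: a gap of 0.8 kcal/mol, inside the margin. On the same geometries the more reliable ωB97M-V/def2-TZVP gives this step an electronic barrier of 63.8 kcal/mol.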